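`CCC(=O)/[CH:1]=[CH:4]\C.C1CC1[C:8](=[O:6])[O:10][OH:5]>>CCC(=O)[C@H:1]1[C@@H:4](C)[O:5]1.C1CC1[C:8]([OH:6])=[O:10]`

`C/[CH:4]=[CH:1]\CC#N.C1CC1[C:8](=[O:6])[O:10][OH:5]>>C[C@H:4]1[C@@H:1](CC#N)[O:5]1.C1CC1[C:8]([OH:6])=[O:10]`

The two reactions drawn here belong to one class: read from left to right, each is an epoxidation of an alkene by a peracid (the Prilezhaev reaction).

Same in both: the oxidant is the peroxy acid of cyclopropanecarboxylic acid. Its reacting chain starts at C8, which carries the carbonyl oxygen O6 and is bonded to O10, then runs on to O5, with H5 on O5. The alkene is also shared in part: a double bond between C1 and C4, with a methyl group on C4. The bond changes are the same for both reactions: C4-O5 and C1-O5 form, O5-O10 breaks, O5-H5 breaks and H5-O6 forms. C4-C1 drops to a single bond, O10-C8 rises to a double bond and C8-O6 drops to a single bond.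

The one change is the group on C1. In the propanoyl member the alkene is a ketone, with the propanoyl carbonyl carbon bonded straight to C1. In the cyanomethyl member the alkene is a nitrile, with a methylene carbon between C1 and the cyano group. In each member the group sits directly on C1, an atom that gains a bond to O5.

Each member gives an epoxide, with its group still on C1 and the methyl still on C4. That epoxide is a three-membered ring. The second product in both is cyclopropanecarboxylic acid.

Which barrier is the lower is said only for gaps over 1.0 kcal/mol; a barrier means, for both members, the height above the separated molecules; the energies at both levels rest on the geometries optimised at B3LYP-D3(BJ)/def2-SVP; all barriers here are electronic energies in the gas phase.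

The propanoyl member comes to a barrier of 13.1 kcal/mol at B3LYP-D3(BJ)/def2-SVP, the cyanomethyl member to one of 11.5 kcal/mol: the cyanomethyl member has the lower one, by 1.6 kcal/mol.

For the propanoyl member the barrier at B3LYP-D3(BJ)/def2-TZVP is 15.8 kcal/mol, for the cyanomethyl member it is 13.2 kcal/mol; the gap is 2.6 kcal/mol, and the lower barrier is the cyanomethyl member's.

Set against B3LYP-D3(BJ)/def2-SVP, B3LYP-D3(BJ)/def2-TZVP moves the propanoyl member's barrier by +2.7 kcal/mol and the cyanomethyl member's by +1.7 kcal/mol; the gap, the cyanomethyl member's barrier less the propanoyl member's, goes from -1.6 kcal/mol to -2.6 kcal/mol: a move of 1.0 kcal/mol.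

Across 551 counted pairs of 404 reactions in this class, the same change of level moves a barrier by 1.8 kcal/mol in the median and a pair's gap by 0.5 kcal/mol, sizes without sign; eight of ten gaps move by 1.0 kcal/mol or less; where the gap is called at B3LYP-D3(BJ)/def2-SVP, in 390 pairs, the order holds at B3LYP-D3(BJ)/def2-TZVP in 355, turns in none and is too close to call in 35; the count holds this pair too.

When a further pair of the class is taken up, the estimate of the gap at B3LYP-D3(BJ)/def2-TZVP is the gap at B3LYP-D3(BJ)/def2-SVP, to within 1.0 kcal/mol in eight cases of ten; against a gap's 0.5 kcal/mol, a barrier's own median move is 1.8 kcal/mol: twice as much or more; the 1.0 kcal/mol comes from the spread of the gaps' moves and holds nothing of the error of either level.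

Here the gap moves by 1.0 kcal/mol and so lies within the 1.0 kcal/mol that eight of ten keep; the cyanomethyl member has the lower barrier at B3LYP-D3(BJ)/def2-SVP and at B3LYP-D3(BJ)/def2-TZVP alike: the order holds.

How often such an estimate holds was counted on some computed cases of the class; for further cases it may hold less often.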